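Let us put on the board what the forecaster had in front of it: the two structures, the list of bonds that change, the level, the medium and the question asked. What it lacked is every number of the calculation.

We draw the step as `COC[C:2](COC/[CH:5]=[CH:7]/[CH:1]=[CH2:6])=[CH2:8]>>COC[C@:2]12COC[C@H:5]1[CH:7]=[CH:1][CH2:6][CH2:8]2`. Reading along the chain of the reactant, C5 and C7 share a double bond, C1 and C6 share another, and a single bond joins C7 to C1. That is the diene. C2 and C8 share a terminal double bond, and C2 also carries a methoxymethyl group. From C2 a three-atom ether tether, carbon, oxygen, carbon, runs to C5. We see two bonds form, C6-C8 and C5-C2. In the product, C6, C1, C7, C5, C2 and C8 make up a six-membered ring, and C5, C2 and the tether make up a five-membered ring that holds the oxygen. C1-C7 rises to a double bond. C6-C1 drops to a single bond, C7-C5 drops to a single bond and C8-C2 drops to a single bond. The shape of the transition state on this path is cis.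

Now the reasoning from these structures alone. The forecaster reasoned that neither partner carried an activating group. It expected a barrier of the order of unactivated cycloadditions, somewhat lowered because the tether would hold the reacting ends close. The forecaster expected the two new bonds to be unequal. C5-C2 should be the longer and less developed one, since C2 would become a quaternary centre and the short tether would constrain the approach at that end. C6-C8 should be the shorter and more advanced one. Both bonds should be clearly under way and the diene partly flattened. The forecaster concluded that the transition state would be central.

We turn to the calculation. For the energies, unless something else is named, an energy here is an electronic energy at ωB97M-V/def2-TZVP on geometries from B3LYP-D3(BJ)/def2-SVP in the gas phase, and a barrier is counted from the minimum at the reactant end of the path. The optimised saddle point has a single imaginary frequency of 480i cm-1, and along the path the bonds change in one stage. How high is the climb? On the geometries optimised at B3LYP-D3(BJ)/def2-SVP, the saddle point's and those of the minima on both sides, the barrier in electronic energy above the minimum at the reactant end of the path in the gas phase comes to 17.5 kcal/mol at B3LYP-D3(BJ)/def2-SVP, 20.2 kcal/mol at M06-2X/6-311+G(d,p), 18.8 kcal/mol at M06-2X/6-31G(d), 21.5 kcal/mol at ωB97X-D/def2-SVP and 22.1 kcal/mol at ωB97M-V/def2-TZVP. The blind forecast of 28.0 kcal/mol for the barrier in electronic energy above the minimum at the reactant end of the path at ωB97M-V/def2-TZVP//B3LYP-D3(BJ)/def2-SVP in the gas phase was 5.9 kcal/mol too high. Past the saddle point lies the bicyclic product, and the step as a whole has a -41.9 kcal/mol reaction energy in electronic energy between the minima at the two ends of the path at ωB97M-V/def2-TZVP//B3LYP-D3(BJ)/def2-SVP in the gas phase.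

Next the geometry of the saddle point. C6 is the unsubstituted end of the diene and C8 the methylene end of the alkene. The optimised structure places C6-C8 at 2.19 Å at the transition state. The forecast of 2.15 Å for C6-C8 was 0.04 Å too short, which counts as a hit. C5 and C2 meet at the tether end, and the calculation has C5-C2 at 2.32 Å. The forecast of 2.35 Å for C5-C2 was 0.03 Å too long, which counts as a hit. Beside these two we write C6-C8 at 1.53 Å at the product end of the path and C5-C2 at 1.56 Å.

Charges are IAO charges and bond orders are Wiberg bond orders in the IAO basis, at B3LYP-D3(BJ)/def2-SVP. The two new bonds carry a C6-C8 bond order of 0.40 at the transition state and a C5-C2 bond order of 0.29. Along the diene chain we read a C1-C7 bond order of 1.38, a C6-C1 bond order of 1.49 and a C7-C5 bond order of 1.51. The alkene shows a C8-C2 bond order of 1.50. C6-C8 makes up 62% of the stretching of the two forming bonds in the imaginary mode, and C5-C2 makes up 38% of the stretching of the two forming bonds in the imaginary mode. C6-C8 stands at 39% of its change in bond order at the transition state, and C5-C2 stands at 30% of its change in bond order. Where, then, does the saddle point stand on the path? The two forming bonds have made 35% of their change in bond order on average. The blind forecast that the transition state would be central does not hold: the saddle point is early.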